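Notes on one step, with the drawing in front of me: `Fc1[c:7]([CH2:6]N2C(c3[nH]nc(c3C2)NC(=O)c2ccc(N(C)C)cc2)(C)C)cccc1F.c1c2C(=O)[N:3](C(c2ccc1)=O)[O:1]>>CC1(C)N(Cc2c1[nH]nc2NC(c1ccc(N(C)C)cc1)=O)[CH:6][c:7]1c(c(ccc1)F)F.[OH:1][N:3]1C(=O)c2c(cccc2)C1=O`.

Groups on the reacting atoms come first. C6 is a methylene carbon, and H6 is one of its two hydrogens. Its two heavy neighbours are a ring nitrogen and C7, a carbon of a benzene ring with two fluorines. One fluorine stands on the ring carbon next to C7, the other on the carbon beyond that one. The ring around the nitrogen has five atoms, carries two methyl groups on one carbon and is fused to a pyrazole ring. The pyrazole ring bears the amide with its dimethylamino-substituted benzene ring. On the other partner, O1 is drawn as an oxygen radical bonded only to N3, and N3 also carries two carbonyl carbons.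

Read left to right, the step is a hydrogen atom transfer to the phthalimide N-oxyl radical.

As drawn, C6-H6 breaks and H6-O1 forms. In the product, C6 has one hydrogen and O1 carries the former H6. Open questions: how far does H6 stand from C6 and from O1 at the saddle point? Do C6-C7 and N3-O1, the bonds next to the reacting atoms, change in length?

The transition state has lengths of 1.38 Å for H6-O1 and 1.24 Å for C6-H6 at the saddle point. For scale, the optimised structures have a C6-H6 length of 1.10 Å at the reactant end and H6-O1 measuring 0.99 Å in the path's last minimum.

Now C6-C7, drawn as a single bond on both sides. What happens to its length? The computation finds C6-C7 at 1.51 Å at the reactant end of the path, C6-C7 measuring 1.50 Å in the transition state and C6-C7 measuring 1.42 Å at the product end of the path. N3-O1, also drawn as a single bond on both sides, gets the same question, and the computed structures have an N3-O1 length of 1.25 Å at the reactant end, N3-O1 measuring 1.31 Å at the transition state and N3-O1 measuring 1.36 Å at the product end of the path.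

On to the energies: gas-phase free energy (low modes after Grimme, at 298 K and 1 atm) is meant, measured from the complex of the two partners. Behind coordinates and energies stands a neural network potential named OrbMol v2. The potential mimics ωB97M-V/def2-TZVPD. A small network taught on like steps at the potential's target DFT level adjusted the electronic energies and left the geometries unchanged.

How high is the transition state? This step has a 14.5 kcal/mol barrier. And where do the products lie? For the overall step there is a reaction energy of -4.3 kcal/mol between the path's two minima, with the products still together as one complex. The barrier is counted from one arrangement and conformer of the partners, and a lower one may exist. The drawing leaves out a hydrogen bond from the former H6 to a nitrogen (one bond from C6), present at the end. Thermal terms stem from the uncorrected potential.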